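`N#C[C:10]1(C#N)[CH:6]=[CH:5][CH:3]=[CH:8][CH2:4][S:7]1(=O)=O`

Look first at the ring: it has seven members. S7 carries two oxygens and is bonded to C10 and C4. C10 bears two cyano groups, and C4 is a plain methylene carbon. Between those two carbons you have a chain of four more, C6, C5, C3 and C8, with a double bond between C6 and C5 and another between C3 and C8. Here is the step as drawn: `N#C[C:10]1(C#N)[CH:6]=[CH:5][CH:3]=[CH:8][CH2:4][S:7]1(=O)=O>>N#C[C:10](C#N)=[CH:6]/[CH:5]=[CH:3]\[CH:8]=[CH2:4].O=[S:7]=O`. The step drawn here, read from left to right, is a cheletropic loss of sulfur dioxide from a 2,7-dihydrothiepine 1,1-dioxide to a hexa-1,3,5-triene whose middle double bond is cis along the chain. What must change? C10-S7 and C4-S7 break, and you can read the rest off the drawing: C10-C6, C5-C3 and C8-C4 each rise to a double bond, while C6-C5 and C3-C8 each drop to a single bond.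

What would you expect from these structures alone? The forecaster reasoned that the two cyano groups should stabilize negative charge or radical character on C10. It reasoned that C10-S7 should be the weaker of the two breaking bonds. The forecaster expected C10-S7 to lengthen first, and it expected C4-S7 to snap only once the triene had largely formed. That would make a path in two stages, a first stage of C10-S7 stretching and a second in which sulfur dioxide would depart. The transition state should sit centrally on that path. The forecaster argued that the polarization from the cyano groups and the conjugation gained in the triene should hold the barrier down.

Now follow the path itself. The level is B3LYP-D3(BJ)/def2-SVP in the gas phase and the energies are given in electronic energy, unless something else is named; a barrier is counted from the minimum at the reactant end of the path. The charges are IAO charges and the bond orders are of Wiberg's kind, in the IAO basis. Keep your eye on S7 and its bonds to C10 and C4. 3% into the stretch of the path in which the bonds change, the electronic energy at B3LYP-D3(BJ)/def2-SVP in the gas phase stands at 1.5 kcal/mol above the minimum at the reactant end of the path; C10-S7 is 2.07 Å long (bond order 0.49), C4-S7 is 1.87 Å long (0.71).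

Where does the transition state lie? The transition state lies at 45% of the stretch of the path in which the bonds change. The blind forecast that the transition state would be central holds: judged by how far the bond changes have come at the transition state, 56% on average (under 40% early, over 60% late), the transition state is central; the per cent of the stretch says where it lies on the way, which is another measure.

How high is that saddle point? The calculation gives a barrier in electronic energy above the minimum at the reactant end of the path at ωB97M-V/def2-TZVP//B3LYP-D3(BJ)/def2-SVP in the gas phase that comes to 24.1 kcal/mol. Beside that figure stands a barrier in electronic energy above the minimum at the reactant end of the path at B3LYP-D3(BJ)/def2-SVP in the gas phase that comes to 8.9 kcal/mol. The blind forecast of 24.0 kcal/mol for the barrier in electronic energy above the minimum at the reactant end of the path at B3LYP-D3(BJ)/def2-SVP in the gas phase came out 15.1 kcal/mol too high.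

Do C10-S7 and C4-S7 change together or one after the other? The blind forecast that C10-S7 would change before C4-S7 along the path has the numbers leaning in its favour: they put C10-S7 ahead, though not by enough on every measure for a firm call. And the shape of the path? The forecast that the path would run in two stages does not hold: the path runs in one stage.

Return now to S7 and its two carbon neighbours past the saddle point. 74% into the stretch of the path in which the bonds change, the electronic energy at B3LYP-D3(BJ)/def2-SVP in the gas phase stands at 2.7 kcal/mol above the minimum at the reactant end of the path; C10-S7 is 2.77 Å long (bond order 0.04), C4-S7 is 2.54 Å long (0.12). At 74% of that stretch the path is not yet at its end: the energy there lies 12.0 kcal/mol above the minimum at the product end of the path. The step has a -9.3 kcal/mol reaction energy in electronic energy between the minima at the two ends of the path at B3LYP-D3(BJ)/def2-SVP in the gas phase. With the geometries unchanged, a better level, ωB97M-V/def2-TZVP, gives this step a reaction energy of -1.2 kcal/mol.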